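The drawn structures settle the first points. The methoxy group of `CO[c:8]1[cH:7][cH:3][cH:6]o1` sits on C8, one of the two furan carbons at which a new bond forms; the other, C6, carries a hydrogen. The methyl group of `C/[N:1]=[CH:9]/C1CC1` sits on N1, the imine nitrogen, and the cyclopropyl group sits on C9, the imine carbon. The reaction as drawn is `CO[c:8]1o[cH:6][cH:3][cH:7]1.C/[N:1]=[CH:9]/C1CC1>>CO[C@@:8]12O[C@@H:6]([CH:3]=[CH:7]1)[N:1](C)[C@H:9]2C1CC1`. C8-C9 forms and C6-N1 forms, and the furan oxygen ends up as a bridge. In the same step C9-N1 drops to a single bond, and C7-C3 rises to a double bond. The second member starts from `C/[N:1]=[CH:9]/C1OCCO1`, with a 1,3-dioxolan-2-yl group on C9 in place of the cyclopropyl group. The one change therefore stands directly on an atom at which a new bond forms.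

The forecaster reasoned that the two oxygens of the 1,3-dioxolan-2-yl group would draw electron density from C9 through the sigma framework. It reasoned that this would make the imine a better partner for the furan. The forecaster argued that the cyclopropyl group would donate into the imine and enrich it. Such enrichment should raise the barrier. The forecaster concluded that the 1,3-dioxolan-2-yl member would have the lower barrier, and it guessed a size for the gap.

Unless something else is named, barriers are counted from the separated molecules and given in electronic energy, in the gas phase, at ωB97M-V/def2-TZVP//B3LYP-D3(BJ)/def2-SVP. The blind forecast that the 1,3-dioxolan-2-yl member would have the lower barrier holds: the barrier in electronic energy above the separated molecules at ωB97M-V/def2-TZVP//B3LYP-D3(BJ)/def2-SVP in the gas phase for the 1,3-dioxolan-2-yl member, 27.3 kcal/mol, is lower than that for the cyclopropyl member, 31.6 kcal/mol. On the size of the gap, the blind forecast of 2.5 kcal/mol for the gap by which the 1,3-dioxolan-2-yl member would lie below the other, both barriers taken in electronic energy above the separated molecules at ωB97M-V/def2-TZVP//B3LYP-D3(BJ)/def2-SVP in the gas phase, came out 1.8 kcal/mol too small, which counts as a hit. For the one change at C9, the barrier in electronic energy above the separated molecules at ωB97M-V/def2-TZVP//B3LYP-D3(BJ)/def2-SVP in the gas phase of the 1,3-dioxolan-2-yl member lies 4.3 kcal/mol below that of the cyclopropyl member.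

The two transition states can now be read bond by bond. By bond order is meant the Wiberg bond order in the IAO basis, by charge the IAO charge, at B3LYP-D3(BJ)/def2-SVP. Each transition state is endo, and its reacting atoms form a ring of six atoms. C8-C9 ends on the carbon bearing the varied group. The two members are about the same in the share of its change in bond order that C8-C9 has made, the charge on C8 and the charge on C6, all at the transition state. The remaining new bond is C6-N1, and here the share of its change in bond order that C6-N1 has made at the transition state of the cyclopropyl member, 47%, is larger than that at the transition state of the 1,3-dioxolan-2-yl member, 41%. For the cyclopropyl member alone, at the transition state of the cyclopropyl member, C8-C9 and C6-N1 are about equally far along. The transition state is central in both members.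

The charges on the two imine atoms come next. At C9, the charge on C9 at the transition state of the 1,3-dioxolan-2-yl member, -0.06 e, is more negative than that at the transition state of the cyclopropyl member, -0.03 e. At N1, the charge on N1 at the transition state of the 1,3-dioxolan-2-yl member, -0.34 e, is more negative than that at the transition state of the cyclopropyl member, -0.31 e.

The step ends in `CO[C@]12C=C[C@H](O1)N(C)[C@H]2C1CC1` and `CO[C@]12C=C[C@H](O1)N(C)[C@H]2C1OCCO1`, and for these two products the reaction energy in electronic energy between the separate, relaxed molecules of the two sides at ωB97M-V/def2-TZVP//B3LYP-D3(BJ)/def2-SVP in the gas phase for the cyclopropyl member, -5.8 kcal/mol, is higher than that for the 1,3-dioxolan-2-yl member, -7.5 kcal/mol. For comparison, the barrier in electronic energy above the separated molecules at B3LYP-D3(BJ)/def2-SVP in the gas phase for the 1,3-dioxolan-2-yl member, 22.5 kcal/mol, is lower than that for the cyclopropyl member, 28.6 kcal/mol.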